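Student: In `CC(=O)[CH:4]=[N+:7]=[N-:9].CC[C:6](C)=[CH2:5]>>CC[C@@:6]1(C)[C@@H:4](C(C)=O)[N:7]=[N:9][CH2:5]1`, which bonds have to be made and which broken?

Tutor: Two bonds form, C4-C6 and N9-C5; C4-N7 and C6-C5, each drawn double, drop to a single bond. The step drawn here, read from left to right, is a 1,3-dipolar cycloaddition of a diazo compound to an alkene. The diazo compound is `CC(=O)[CH:4]=[N+:7]=[N-:9]`: its chain runs from C4 through N7 to N9, with the formal positive charge on N7 and the formal negative charge on N9, and C4 carries one hydrogen and an acetyl group. The alkene is `[CH2:5]=[C:6](C)CC`: C5 is its methylene end, with two hydrogens, and C6 carries a methyl group and an ethyl group. The carbon end of the diazo chain meets the alkene carbon with the two substituents, and the terminal nitrogen meets the methylene end. The product `CC[C@:6]1(C)[CH2:5][N:9]=[N:7][C@@H:4]1C(C)=O` is one molecule with a five-membered ring made of C4, N7, N9, C5 and C6. N7 and N9 carry no formal charge there. The drawing fixes the configuration at C4 and at C6, both of them stereocentres that the reactants lack.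

A single level serves throughout, B3LYP-D3(BJ)/def2-SVP in the gas phase, for geometries and harmonic frequencies too; in this class two molecules become one; both reaction energies are taken between the separate, relaxed molecules of the two sides, the reactant side's energy being taken off the product side's. A correction of +4.6 kcal/mol leads from this step's reaction energy of -24.4 kcal/mol in electronic energy to -19.8 kcal/mol with zero-point energy. Zero-point energy is what vibrations hold even at absolute zero; one molecule made from two has more vibrations than the two had together. For the 22,029 computed steps of whatever class in which two molecules become one, the largest with 28 non-hydrogen atoms, +4.5 kcal/mol is the median correction, and from +3.4 kcal/mol to +5.6 kcal/mol lie four in five; so a step of no known class is estimated by its electronic reaction energy plus 4.5 kcal/mol, with 1.1 kcal/mol as the margin. That margin comes from the classes counted, most of them cycloadditions, and holds less often outside them. In this one class 719 steps are counted: median correction +4.9 kcal/mol, four fifths of them between +4.1 kcal/mol and +5.6 kcal/mol; this step lies inside that range. To estimate the reaction energy with zero-point energy of a further step of this class, add 4.9 kcal/mol to its electronic reaction energy and allow 0.8 kcal/mol (how far that range reaches from its median); the margins told here describe the correction's spread, not the reaction energy's accuracy. The coarser rule, worked on this step, gives -19.9 kcal/mol where the calculation has -19.8 kcal/mol: 0.1 kcal/mol apart, inside the coarser rule's margin of 1.1 kcal/mol. The class's rule yields -24.4 kcal/mol plus 4.9 kcal/mol, that is -19.5 kcal/mol, and leaves 0.3 kcal/mol to the computed -19.8 kcal/mol: inside the class's margin of 0.8 kcal/mol; of the two the rule by the count of molecules lands nearer.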